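Student: When this open chain closes to a ring, where along the way does the new bond appear, and how high does the energy get?

Tutor: Let us begin at the reactant end, with every bond still as drawn. The starting molecule is `C#C/[CH:9]=[CH:8]/[CH:2]=[CH:6]\[CH:4]=[CH2:7]`, a chain of alternating double and single bonds that carries an ethynyl group on C9. C9 is one end of the reacting part and the methylene carbon C7 is the other end. Between them stand C8, C2, C6 and C4. The product is `C#C[C@H:9]1[CH:8]=[CH:2][CH:6]=[CH:4][CH2:7]1`, a six-membered ring in which the ethynyl group is still attached to C9.

Now compare the two drawings bond by bond. C9-C7 forms, and this is the only new bond. C9-C8 drops to a single bond, and C2-C6 and C4-C7 each drop to a single bond as well. C8-C2 rises to a double bond, and C6-C4 rises to a double bond. The ethynyl group keeps its triple bond on both sides of the arrow.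

That leaves several things open. How long is C9-C7 at the points we visit? What is its bond order there? Where does the transition state lie? How high is the barrier? Does the path have any pause in it?

Two conventions are needed before we walk. On energies: unless something else is named, an energy here is an electronic energy at B3LYP-D3(BJ)/def2-SVP in the gas phase, and a barrier is counted from the minimum at the reactant end of the path. On bonding: bond orders are Wiberg bond orders in the IAO basis.

Look at the two chain ends near the start of the stretch, and ask what separates them. In the calculation, 3% into the stretch of the path in which the bonds change, the electronic energy at B3LYP-D3(BJ)/def2-SVP in the gas phase stands at 10.3 kcal/mol above the minimum at the reactant end of the path; C9-C7 is 2.73 Å long (bond order 0.07).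

The next thing to ask about is the top of the profile and its place on the path. As for that place, the transition state lies at 46% of the stretch of the path in which the bonds change. Seen through the bonds themselves, judged by how far the bond changes have come, the transition state is central. For the new bond alone, C9-C7 is half changed at 52% of the stretch of the path in which the bonds change. On the matter of a pause, the path has a single stage.

How high is that top? The path's own profile has a 20.1 kcal/mol barrier in electronic energy above the minimum at the reactant end of the path at B3LYP-D3(BJ)/def2-SVP in the gas phase. A second treatment of the energy on the same geometries yields a 22.6 kcal/mol barrier in electronic energy above the minimum at the reactant end of the path at ωB97M-V/def2-TZVP//B3LYP-D3(BJ)/def2-SVP in the gas phase.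

Now move on to the product side of the top and look again at the same pair of atoms, C9 and C7. Keep the distance, the bond order and the energy in view, and set them yourself against the values you noted at the start of the stretch. At this point of the computed path, 74% into the stretch of the path in which the bonds change, the electronic energy at B3LYP-D3(BJ)/def2-SVP in the gas phase stands at 10.7 kcal/mol above the minimum at the reactant end of the path; C9-C7 is 1.95 Å long (bond order 0.78).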